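A: In `OC/[CH:7]=[CH:8]/[CH:4]=[CH:9]/CCCC[CH:3]=[CH2:5]>>OC[C@@H:7]1[CH2:5][C@H:3]2CCCC[C@@H:9]2[CH:4]=[CH:8]1` the chain C7, C8, C4, C9 carries a hydroxymethyl group on C7 and a tether of four methylene groups on C9. The tether ends at C3, which is double-bonded to the methylene end C5.

B: And what must change in the bonds?

A: Two bonds form, C9-C3 and C7-C5, and C4-C8 rises to a double bond. Each of C9-C4, C8-C7 and C3-C5 drops to a single bond. The product holds two six-membered rings that share a bond. The step drawn here, read from left to right, is an intramolecular Diels-Alder reaction.

B: What would one expect from these structures alone?

A: The forecaster reasoned that neither the chain bearing the hydroxymethyl group nor the terminal alkene was activated, and it expected the tether to add a little to the barrier.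

B: And the two new bonds?

A: The forecaster argued that C9-C3 would be constrained by the ring being closed, and it expected C7-C5 to change before C9-C3.

B: What about the position of the transition state and the shape of the path?

A: The forecaster judged the reaction exothermic but not strongly so, and it expected a central transition state. The whole path should run in one stage, through one transition state and with no intermediate.

B: Then let us walk the path from the reactant end. What do the numbers refer to?

A: Unless something else is named, an energy here is an electronic energy at B3LYP-D3(BJ)/def2-SVP in the gas phase and a barrier is counted from the minimum at the reactant end of the path. Bond orders are Wiberg bond orders in the IAO basis and charges are IAO charges.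

B: Which bonds do we watch on the climb?

A: For C9-C3 and C7-C5, 2% into the stretch of the path in which the bonds change, the electronic energy at B3LYP-D3(BJ)/def2-SVP in the gas phase stands at 7.6 kcal/mol above the minimum at the reactant end of the path; C9-C3 is 2.72 Å long (bond order 0.05), C7-C5 is 2.72 Å long (0.06).

B: Where does the transition state lie?

A: The transition state is reached at 45% of the stretch of the path in which the bonds change. The blind forecast that the transition state would be central does not hold: early or late is judged here by the bond orders: on average the two forming bonds have come 34% of their way at the transition state (early under 40%, late over 60%), which makes it early; the place on the way, in per cent of the stretch, is a second measure.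

B: How high is it?

A: The calculation gives a 22.4 kcal/mol barrier above the minimum at the reactant end of the path, in electronic energy at ωB97M-V/def2-TZVP//B3LYP-D3(BJ)/def2-SVP in the gas phase. Beside it stands a 16.5 kcal/mol barrier above the minimum at the reactant end of the path, in electronic energy at B3LYP-D3(BJ)/def2-SVP in the gas phase. The blind forecast of 26.0 kcal/mol for the barrier in electronic energy above the minimum at the reactant end of the path at B3LYP-D3(BJ)/def2-SVP in the gas phase lies 9.5 kcal/mol over the calculated value.

B: Do C7-C5 and C9-C3 change together or one after the other?

A: The blind forecast that C7-C5 would change before C9-C3 along the path does not hold: along the path C7-C5 and C9-C3 change together.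

B: How many stages does the path have?

A: The forecast that the path would run in one stage holds: the path has a single stage.

B: Where do C9-C3 and C7-C5 stand a little further on?

A: 49% into the stretch of the path in which the bonds change, the electronic energy at B3LYP-D3(BJ)/def2-SVP in the gas phase stands at 16.1 kcal/mol above the minimum at the reactant end of the path; C9-C3 is 2.24 Å long (bond order 0.39), C7-C5 is 2.22 Å long (0.41). At 49% of that stretch the path is not yet at its end: the energy there lies 59.6 kcal/mol above the minimum at the product end of the path. The path has a reaction energy that comes to -43.5 kcal/mol between the minima at the two ends of the path, in electronic energy at B3LYP-D3(BJ)/def2-SVP in the gas phase. At this level the reaction is more exothermic than the forecaster expected.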